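Note to self on the xanthate elimination. On seeing `CS[C:5](=[S:9])[O:4][C@@H:7]([CH3:1])C#N`, the forecaster thought of a thermal syn elimination with the thiocarbonyl sulfur as the internal base. The drawn structures give the bookkeeping. S9 is the doubly bonded sulfur on C5, O4 links C5 to C7, C7 carries the cyano group and the methyl carbon C1, and H1 sits on C1. Going to `CS[C:5](=[O:4])[SH:9]` and `[CH2:1]=[CH:7]C#N`, the H1-S9 bond forms, the H1-C1 bond breaks and the C7-O4 bond breaks. C1-C7 rises to a double bond, O4-C5 rises to a double bond, and C5-S9 drops to a single bond. The reacting atoms close a ring of six. Full labelled equation for later: `CS[C:5](=[S:9])[O:4][C@H:7](C#N)[CH3:1]>>CS[C:5]([SH:9])=[O:4].N#C[CH:7]=[CH2:1]`.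

Now the forecast. The forecaster pictured all six atoms moving in one step, and it expected a rather polar transition state. The forecaster reasoned that stretching the carbon-oxygen bond would put positive character on C7, and that the cyano group there would oppose it. That should make the cleavage harder than in a plain secondary alkyl case. Against this, the forecaster argued that conjugation of the new alkene with the cyano group would be felt partly at the transition state. The forecaster held that the methyl hydrogen would bring no extra acidity. Weighing these, the forecaster expected a barrier somewhat above what it thought usual for this kind of elimination.

On geometry, the forecaster expected the carbon-oxygen stretch to be the more advanced coordinate, since it thought the polarity would develop through that stretch. The transfer of hydrogen to sulfur should trail slightly in the forecaster's view, and the sulfur-hydrogen distance was expected to stay beyond that of a finished thiol bond. The forecaster judged that the saddle point would sit near the middle of the path.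

What the calculation gives. On the overall shape, the path has a single stage. The saddle point is identified by a single imaginary frequency of 476i cm-1. Its geometry shows H1-S9 at 1.85 Å and H1-C1 at 1.21 Å and C7-O4 at 2.04 Å at the transition state. For reference, the calculation gives C7-O4 measuring 1.44 Å at the reactant end of the path and H1-C1 measuring 1.10 Å. On the other side it gives H1-S9 measuring 1.35 Å at the product end of the path.

A convention before the electronic picture: by bond order is meant the Wiberg bond order in the IAO basis, by charge the IAO charge, at B3LYP-D3(BJ)/def2-SVP. For the two breaking bonds, the bond order of H1-C1 at the transition state, 0.64, is larger than that of C7-O4, 0.33. In terms of progress, C7-O4 has covered 63% of the way to its product bond order at the transition state, while H1-C1 has covered 33% of the way to its product bond order. For the forming bond, H1-S9 has covered 29% of the way to its product bond order. As an average, the three forming and breaking bonds have made 42% of their change in bond order on average. The ring bonds that only change order appear as C1-C7 with a bond order of 1.26, O4-C5 with a bond order of 1.46 and C5-S9 with a bond order of 1.31. On the question of polarity, the calculation finds a charge of -0.31 e on O4 at the reactant end of the path and a charge of 0.08 e on C7. At the saddle point it finds a charge of -0.41 e on O4 at the transition state and a charge of 0.02 e on C7. By these charges, the forecaster's guess that C7 would gain positive character does not hold.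

Energies next, with the convention stated once: unless something else is named, an energy here is an electronic energy at ωB97M-V/def2-TZVP on geometries from B3LYP-D3(BJ)/def2-SVP in the gas phase, and a barrier is counted from the reactant at its lowest located minimum. The calculation gives a 44.0 kcal/mol barrier in electronic energy above the reactant at its lowest located minimum at ωB97M-V/def2-TZVP//B3LYP-D3(BJ)/def2-SVP in the gas phase. The step as a whole has a reaction energy of 8.8 kcal/mol in electronic energy between the separate, relaxed molecules of the two sides at ωB97M-V/def2-TZVP//B3LYP-D3(BJ)/def2-SVP in the gas phase. Worth keeping the spread of methods in the notes: on this one geometry the barrier in electronic energy above the reactant at its lowest located minimum in the gas phase comes to 35.1 kcal/mol at B3LYP-D3(BJ)/def2-SVP, 36.9 kcal/mol at B3LYP/6-31G(d), 44.7 kcal/mol at ωB97M-V/def2-SVP, 42.8 kcal/mol at ωB97X-D/def2-SVP and 44.0 kcal/mol at ωB97M-V/def2-TZVP. As for the medium, going from the gas phase to the SMD (solvation model based on density) continuum model of acetonitrile at B3LYP-D3(BJ)/def2-SVP, in electronic energy, moves the barrier by 0.1 kcal/mol, which counts as about the same. Likewise, going from the gas phase to the SMD (solvation model based on density) continuum model of toluene at B3LYP-D3(BJ)/def2-SVP, in electronic energy, moves the barrier by 0.1 kcal/mol, which counts as about the same.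

Verdicts, item by item. On the barrier: the blind forecast of 38.0 kcal/mol for the barrier in electronic energy above the reactant at its lowest located minimum at ωB97M-V/def2-TZVP//B3LYP-D3(BJ)/def2-SVP in the gas phase came out 6.0 kcal/mol too low. On the sulfur-hydrogen distance: the blind forecast of 1.75 Å for H1-S9 at the transition state came out 0.10 Å too short, which counts as a hit. On the carbon-oxygen distance: the forecast of 1.95 Å for C7-O4 came out 0.09 Å too short, which counts as a hit. On the place of the saddle point along the path: the blind forecast that the transition state would be central holds: the saddle point is central.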